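How far along its path does the saddle point of this step lie, and does the step stand where others of its class stand?

Let us start with the reactant as drawn, `CC[C@@:4]1(c2ccco2)[CH2:9][C:1](=O)[O:7]1`, and look at each reacting atom in turn. C4 carries four different neighbours: an ethyl group, a furan ring, the ring oxygen O7 and the methylene carbon C9. The furan ring is joined to C4 through the carbon beside the furan oxygen. With those four neighbours, C4 holds no hydrogen. C9 has two hydrogens and bears no substituent, and its two remaining bonds run to C4 and C1. C1 is the carbonyl carbon: it bears a doubly bonded oxygen of its own and is singly bonded to C9 and O7. O7 links C1 to C4. Walk from C4 to C9, on to C1, on to O7 and back to C4, and a ring of four atoms closes. The furan is a second ring, of five atoms, four carbons and one oxygen, and it hangs on that four-membered ring as a substituent.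

With those groups in view, take the reaction as drawn: `CC[C@@:4]1(c2ccco2)[CH2:9][C:1](=O)[O:7]1>>CC[C:4](c1ccco1)=[CH2:9].O=[C:1]=[O:7]`.

The step drawn here, read from left to right, is a loss of carbon dioxide from a beta-lactone ([2+2] cycloreversion to an alkene).

Now compare the two sides atom by atom. Two bonds break, C9-C1 and C4-O7, and both are bonds of the four-membered ring. C9-C4 rises to a double bond. O7-C1 rises to a double bond as well. The ring atoms thus part into two pairs, C4 with C9 and C1 with O7. The first pair ends up in the alkene `[CH2:9]=[C:4](CC)c1ccco1`, where C4 still bears the ethyl group and the furan ring, and C9 is now a methylene end. The second pair ends up in carbon dioxide, `O=[C:1]=[O:7]`, where C1 holds O7 and the carbonyl oxygen it had from the start. The ethyl group and the furan ring appear unchanged on both sides of the drawing. The path to follow therefore runs from one molecule with its four-membered ring to two separate molecules.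

Counted from the minimum at the reactant end of the path, the energies are electronic, at B3LYP-D3(BJ)/def2-SVP in the gas phase; how far a bond has come is measured by the share made of its change in Wiberg bond order from end to end of the path.

The step has a barrier of 24.4 kcal/mol and a reaction energy of -16.4 kcal/mol.

At the saddle point C9-C1 measures 1.68 Å (bond order 0.69) and C4-O7 measures 2.32 Å (bond order 0.12).

56%: so far, on the mean, the two breaking bonds have come at the saddle point; over 142 steps of the class, computed alike, the median is 59%, and the middle eight tenths run from 57% to 60%: this step lies at the lower edge of that span.

Cut in two at their median reaction energy, -14.7 kcal/mol, these steps part so: the more downhill half has its saddle points at a median of 59%, the other half at 59%: in this class the two halves do not part clearly; this step is of the more downhill half.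

Its class beside two others computed alike, in the order of their median reaction energies; each gives that median and the median of how far the bonds have come at the saddle points: 1,461 steps of the kind a 1,3-dipolar cycloaddition of a nitrile oxide to an alkene: -34.6 kcal/mol, 26%; this step's own class, 142 steps: -14.7 kcal/mol, 59%; 409 steps of the kind a retro-hetero-Diels-Alder loss of carbon dioxide from a 3,6-dihydro-2-pyranone to a diene: -0.4 kcal/mol, 53%.

Of every 100 steps of this step's class 0 have the bond in C9-C1's place further along at the saddle point, 98 the one in C4-O7's place, and in 2 the two are level or no call can be made; in this step C4-O7 is the further along. On the same geometries the more reliable ωB97M-V/def2-TZVP gives this step a barrier of 32.6 kcal/mol and a reaction energy of -12.3 kcal/mol. At ωB97M-V/def2-TZVP the median reaction energy for the 1,3-dipolar cycloaddition of a nitrile oxide to an alkene would be about -45 kcal/mol in place of -34.6 kcal/mol.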